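In `CO[c:9]1[n:6][n:5][cH:7][n:1][n:10]1.[CH:3]#[CH:4]>>CO[C@:9]12[N:6]=[N:5][C@H:7]([N:1]=[N:10]1)[CH:4]=[CH:3]2`, C9-C3 and C7-C4 are the bonds to make, and no bond is broken outright.

The step drawn here, read from left to right, is a Diels-Alder reaction of an azine with an alkyne.

What are the two molecules on the left? The azine `CO[c:9]1[n:6][n:5][cH:7][n:1][n:10]1` is a six-membered ring of four nitrogens and two carbons, in the ring sequence C9, N6, N5, C7, N1, N10. C9 carries a methoxy group through its oxygen, and C7 carries a hydrogen. The alkyne `[CH:3]#[CH:4]` is acetylene: C3 and C4 are joined by a triple bond, with one hydrogen on each carbon.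

What stands on the right? The product `CO[C@:9]12[CH:3]=[CH:4][C@H:7]([N:5]=[N:6]1)[N:1]=[N:10]2` is a bicyclic molecule with C9 and C7 as its bridgeheads. Three bridges of two atoms each link them: N6 and N5, N10 and N1, C3 and C4. C9 has four neighbours, the methoxy oxygen, N6, N10 and C3. C7 has its hydrogen, N5, N1 and C4.

Which bonds between atoms already joined differ as drawn? C3-C4 drops to a double bond. C9-N6, C9-N10, N5-C7 and N1-C7 drop to single bonds. N6-N5 and N10-N1 rise to double bonds.

The energies are electronic, in the gas phase; each reaction energy is taken between the separate, relaxed molecules of the two sides; the geometries come from B3LYP-D3(BJ)/def2-SVP and stay the same at both levels.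

From M06-2X/def2-TZVP to ωB97M-V/def2-TZVP this step's reaction energy goes from -33.9 kcal/mol to -36.0 kcal/mol: the reaction energy shifts by -2.1 kcal/mol.

Over 182 counted steps of this class, the same change of level shifts the reaction energy by -3.1 kcal/mol in the median, by -4.0 kcal/mol to -2.2 kcal/mol in eight of ten; this step is among those counted and lies over that span.

Given a further step of the class, the class's rule gives that step's reaction energy at ωB97M-V/def2-TZVP as the one at M06-2X/def2-TZVP less 3.1 kcal/mol, allowing 0.9 kcal/mol, that span's farthest reach from its median; what the margin covers is the shift's spread among the counted steps, not the error of either level.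

Worked on this step, -33.9 kcal/mol less 3.1 kcal/mol makes -37.0 kcal/mol; the value computed at ωB97M-V/def2-TZVP is -36.0 kcal/mol, a gap of 1.0 kcal/mol, outside the margin; the rule aside, 2.1 kcal/mol separates the value at M06-2X/def2-TZVP from the value at ωB97M-V/def2-TZVP.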